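`C[S@@:4](=[O:2])[CH2:9][CH2:5]C=O>>C[S:4][OH:2].O=C[CH:5]=[CH2:9]`

`COC(OC)[CH2:5][CH2:9][S@:4](C)=[O:2]>>COC(OC)[CH:5]=[CH2:9].C[S:4][OH:2]`

Read from left to right, both reactions drawn here are of one class: each is a sulfoxide syn elimination.

The one change between the two structures stands on C5: the formyl member carries a formyl group there, and the dimethoxymethyl member carries a dimethoxymethyl group, a carbon bearing two methoxy groups and a hydrogen. The reactant of the formyl member is an aldehyde, that of the dimethoxymethyl member is the dimethyl acetal of the same aldehyde, and each holds a methyl sulfoxide. In each, S4 bears a methyl group and the oxygen O2 and is bonded to the methylene carbon C9; C9 is bonded to C5, which bears H5 and the varied group. In both reactions the bond H5-O2 forms, the bond H5-C5 breaks, the bond C9-S4 breaks, S4-O2 drops to a single bond, and C5-C9 rises to a double bond. The varied group stands directly on C5, a reacting atom, and none of its own bonds forms or breaks as drawn. Each reaction gives methanesulfenic acid, in which S4 bears the methyl group and a hydroxyl group made up of O2 and the former H5, and a terminal alkene with its double bond between C5 and C9. That alkene is acrolein in the formyl member and acrolein dimethyl acetal in the dimethoxymethyl member.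

A barrier means, for both members, the height above the reactant at its lowest located minimum; gaps of 1.0 kcal/mol or less are left uncalled; all barriers here are electronic energies from one level, B3LYP-D3(BJ)/def2-SVP; the geometries come from the gas phase for both media.

In the gas phase one finds a barrier of 13.7 kcal/mol for the formyl member and of 22.4 kcal/mol for the dimethoxymethyl member: the formyl member has the lower barrier, by 8.7 kcal/mol.

The barriers in a conductor-like polarizable continuum model of toluene are 14.7 kcal/mol for the formyl member and 24.0 kcal/mol for the dimethoxymethyl member; the gap is 9.3 kcal/mol, and the lower barrier is the formyl member's.

Going from the gas phase to the conductor-like model of toluene, the barrier of the formyl member moves by +1.0 kcal/mol, that of the dimethoxymethyl member by +1.6 kcal/mol; with its sign, as the dimethoxymethyl member's barrier less the formyl member's, the gap reads +8.7 kcal/mol and then +9.3 kcal/mol: a move of 0.6 kcal/mol.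

Among 74 counted pairs that 69 reactions of the class form, a gap moves by 0.3 kcal/mol in the median where a barrier moves by 1.0 kcal/mol (sizes alone), and by 0.8 kcal/mol or less in eight pairs of ten; 59 of the pairs have a gap that is called in the gas phase: in the conductor-like model of toluene the order is kept in 54 of these, turned round in none and too close to call in 5; this pair is among those counted.

Where a further pair of the class comes in, what the gap is in the gas phase serves as the estimate in the conductor-like model of toluene, and eight of ten stay within 0.8 kcal/mol of that; the barriers themselves move at least twice as far: 1.0 kcal/mol in the median against 0.3 kcal/mol; how true the continuum model is lies outside these numbers.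

The gap of this pair moves by 0.6 kcal/mol, which lies within the 0.8 kcal/mol that covers eight cases of ten; and the order stands: the lower barrier is the formyl member's in the gas phase and in the conductor-like model of toluene.

How often such an estimate holds was counted on some computed cases of the class; for further cases it may hold less often.

The def2-SVP basis is too small for the bonds of oxidised sulfur. B3LYP-D3(BJ)/def2-SVP puts the gas-phase barriers too low: on the same geometries ωB97M-V/def2-TZVP gives 22.2 kcal/mol for the formyl member and 34.5 kcal/mol for the dimethoxymethyl member.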